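`COc1cccc(-[n:8]2[n:2][c:1](C)[o:7][c:4]2=O)c1`

The bonds to break are C1-O7 and N8-C4, in the step `COc1cccc(-[n:8]2[n:2][c:1](C)[o:7][c:4]2=O)c1>>COc1cccc([N-:8][N+:2]#[C:1]C)c1.O=[C:4]=[O:7]`, and no bond forms between atoms that start unbonded.

As drawn, from left to right, this step is a loss of carbon dioxide from a 1,3,4-oxadiazol-2(3H)-one to a nitrile imine.

On the left stands one molecule, `COc1cccc(-[n:8]2[n:2][c:1](C)[o:7][c:4]2=O)c1`: a five-membered ring of two carbons, two nitrogens and one oxygen, with an aryl group on one of the nitrogens. On the right stand two molecules, the nitrile imine `C[C:1]#[N+:2][N-:8]c1cccc(OC)c1` and carbon dioxide `O=[C:4]=[O:7]`. The ring atoms run N8, N2, C1, O7, C4 and back to N8. C1 carries a methyl group. C4 carries a carbonyl oxygen, and that oxygen becomes the second oxygen of the carbon dioxide. N8 carries a phenyl ring with a methoxy group meta to N8.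

Cutting C1-O7 parts the ring oxygen from the methyl-bearing carbon, and cutting N8-C4 parts the carbonyl carbon from the aryl-bearing nitrogen. The ring comes apart at these two places into two pieces: a chain of N8, N2 and C1, and a unit of O7, C4 and the carbonyl oxygen. C4-O7 rises to a double bond, which gives C4 a double bond to each oxygen. C1-N2, a double bond in the ring, is a triple bond in the nitrile imine. The reactant as drawn has no formal charges. In the nitrile imine, N2 carries a formal positive charge and N8 a formal negative charge, and the molecule is neutral overall.

Everything here is at B3LYP-D3(BJ)/def2-SVP in the gas phase, the geometries and harmonic frequencies too; the class is one in which one molecule becomes two; the two reaction energies told here are taken between the separate, relaxed molecules of the two sides, as the product side's energy less the reactant side's; 298.15 K, every species an ideal gas at 1 atm.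

For this step the calculation gives a reaction energy of 45.4 kcal/mol in electronic energy and of 28.8 kcal/mol in free energy: its correction is -16.6 kcal/mol.

By itself the entropy term is -13.9 kcal/mol: each of the two products has translation and rotation of its own, where the one reactant had a single share; zero-point energy and thermal enthalpy make up the other -2.7 kcal/mol of the correction.

Leaving the class aside and counting all 8,144 computed steps in which one molecule becomes two, none larger than 24 non-hydrogen atoms, the middle one of the corrections is -15.1 kcal/mol; four in five stay between -17.1 kcal/mol and -13.3 kcal/mol; a step of an unknown class can go by this: take 15.1 kcal/mol off its electronic reaction energy, give or take 2.0 kcal/mol. That margin comes from the steps counted, most of which lose a small molecule, and does not hold for every class: many steps that split a molecule take off about 18 kcal/mol.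

Counting this class alone, 111 steps give a median correction of -16.4 kcal/mol, four in five between -16.9 kcal/mol and -15.7 kcal/mol; this step's own correction lies inside that range.

Knowing the class sharpens the estimate: take 16.4 kcal/mol off the electronic reaction energy of a further step to reach the one in free energy, margin 0.7 kcal/mol (how far that range reaches from its median); a margin here is on the correction alone, not on the reaction energy's own accuracy.

Worked on this step, the rule by the count of molecules gives 30.3 kcal/mol; computed: 28.8 kcal/mol; 1.5 kcal/mol apart, inside the count's margin of 2.0 kcal/mol.

With the class known, 45.4 kcal/mol less 16.4 kcal/mol comes to 29.0 kcal/mol, which leaves 0.2 kcal/mol to the computed 28.8 kcal/mol, inside the class's margin of 0.7 kcal/mol; here the class's rule comes nearer.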